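What happens, bond by bond, when these two molecules meet?

Start with the drawing: `C1CC1C(C1CC1)=[S:7].C[C:3](=[O:8])[O:4][OH:6]>>C1CC1C(C1CC1)=[S:7]=[O:6].C[C:3]([OH:8])=[O:4]`. In `C1CC1C(C1CC1)=[S:7]`, S7 is double-bonded to a carbon that carries two cyclopropyl groups. In `C[C:3](=[O:8])[O:4][OH:6]`, C3 carries a methyl group, the double-bonded O8 and the single-bonded O4. O4 is joined to O6, and O6 bears H6. On the right, `C1CC1C(C1CC1)=[S:7]=[O:6]` has O6 on S7, and `C[C:3]([OH:8])=[O:4]` has the former H6 on O8. Two bonds form, S7-O6 and H6-O8, and two break, O6-H6 and O6-O4. The step drawn here, read from left to right, is an oxidation of a thiocarbonyl compound at sulfur to a sulfine (a thiocarbonyl oxide) by a peracid.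

Now reason from those structures, as a forecaster did with no calculation in hand. The forecaster reasoned that the two cyclopropyl groups would push electron density toward S7 and make it a strong nucleophile toward O6. It assumed that the peroxide bond O6-O4 would be weak. The forecaster concluded that these two features should make for an easy climb from the complex. It reasoned that trading a weak peroxide bond for a strong sulfur-oxygen bond should release much energy and bring the transition state early. The forecaster expected H6-O8 to shorten steadily from the complex onward, and it expected O6-H6 to snap only once O6 had been handed over. It concluded that H6-O8 would change before O6-H6. The forecaster pictured oxygen transfer and peroxide cleavage passing through the transition state, with the proton shift completing afterward. From that picture it expected two stages.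

Now for the calculation. For all that comes next, unless something else is named, an energy here is an electronic energy at B3LYP-D3(BJ)/def2-SVP in the gas phase, and a barrier is counted from the complex of the two partners. The bond orders are of Wiberg's kind, in the IAO basis.

The atoms to watch are S7, O6, O4 and H6. 4% into the stretch of the path in which the bonds change, the electronic energy at B3LYP-D3(BJ)/def2-SVP in the gas phase stands at 10.6 kcal/mol above the complex of the two partners; S7-O6 is 2.54 Å long (bond order 0.10), H6-O8 is 1.81 Å long (0.08), O6-H6 is 0.99 Å long (0.75), O6-O4 is 1.49 Å long (0.88).

Where does the transition state lie? The transition state lies at 40% of the stretch of the path in which the bonds change. The blind forecast that the transition state would be early holds: judged by how far the bond changes have come at the transition state, 27% on average (under 40% early, over 60% late), the transition state is early; the per cent of the stretch says where it lies on the way, which is another measure.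

How high is that point? The calculation gives a 23.2 kcal/mol barrier in electronic energy above the complex of the two partners at ωB97M-V/def2-TZVP//B3LYP-D3(BJ)/def2-SVP in the gas phase. The path's own profile has a 16.5 kcal/mol barrier in electronic energy above the complex of the two partners at B3LYP-D3(BJ)/def2-SVP in the gas phase. The blind forecast of 12.0 kcal/mol for the barrier in electronic energy above the complex of the two partners at B3LYP-D3(BJ)/def2-SVP in the gas phase lies 4.5 kcal/mol under the calculated value.

Do the bonds change together or one after the other? Along the path O6-H6 lags behind O6-O4. For the two bonds in question, O6-O4 reaches half of its change at 41% of the stretch of the path in which the bonds change, and O6-H6 reaches half of its change at 90% of that stretch. As for the hydrogen, the blind forecast that H6-O8 would change before O6-H6 along the path does not hold: along the path H6-O8 and O6-H6 change together. The forecast that the path would run in two stages does not hold: the path has a single stage.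

Look once more at the same four bonds, S7-O6, H6-O8, O6-H6 and O6-O4. 50% into the stretch of the path in which the bonds change, the electronic energy at B3LYP-D3(BJ)/def2-SVP in the gas phase stands at 15.7 kcal/mol above the complex of the two partners; S7-O6 is 2.06 Å long (bond order 0.58), H6-O8 is 1.65 Å long (0.15), O6-H6 is 1.02 Å long (0.71), O6-O4 is 1.95 Å long (0.38).

At 50% of that stretch the path is not yet at its end: the energy there lies 57.2 kcal/mol above the minimum at the product end of the path. The step as a whole has a reaction energy in electronic energy between the minima at the two ends of the path at B3LYP-D3(BJ)/def2-SVP in the gas phase that comes to -41.5 kcal/mol. The def2-SVP basis is too small for the bonds of oxidised sulfur. With the geometries unchanged, a better level, ωB97M-V/def2-TZVP, gives this step a reaction energy of -51.8 kcal/mol.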